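Notes to self, on one fork: the same two starting molecules, and two ways of pairing their ends. One molecule is `O=[C:6]=[C:4](F)F`, with C6 as the carbonyl carbon and C4 as the carbon that carries both fluorines. The other is the alkyne `CC(C)([N+](=O)[O-])[C:8]#[CH:5]`, where C5 is the unsubstituted end, carrying the hydrogen, and C8 is the substituted end, joined to the carbon that holds the two methyl groups and the nitro group. The carbon-carbon double bond C4-C6 meets the triple bond C5-C8, and each path makes two new bonds between these four carbons. What differs is which alkyne end goes to which carbon of the fluorinated molecule.

Path one, unsubstituted carbon to carbonyl carbon, runs `O=[C:6]=[C:4](F)F.CC(C)([N+](=O)[O-])[C:8]#[CH:5]>>CC(C)([N+](=O)[O-])[C:8]1=[CH:5][C:6](=O)[C:4]1(F)F`. Here C6-C5 forms and C4-C8 forms. The ring of the product goes C8, C5, C6, C4 and back to C8, and it is drawn as `CC(C)(C1=CC(=O)C1(F)F)[N+](=O)[O-]`.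

Path two, substituted carbon to carbonyl carbon, runs `O=[C:6]=[C:4](F)F.CC(C)([N+](=O)[O-])[C:8]#[CH:5]>>CC(C)([N+](=O)[O-])[C:8]1=[CH:5][C:4](F)(F)[C:6]1=O`. Here C6-C8 forms and C4-C5 forms. The ring of this product goes C8, C5, C4, C6 and back to C8, and it is drawn as `CC(C)(C1=CC(F)(F)C1=O)[N+](=O)[O-]`.

Each product is a four-membered ring. On both paths C4-C6 drops to a single bond, and C5-C8 is drawn triple in the alkyne and double in the product. The oxygen, the two fluorines and the group with the nitro function keep their places on the carbons that carried them at the start. The two products are isomers, and the whole difference between them lies in where the carbonyl group stands relative to the substituted ring carbon.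

Open questions for this pair. How far have the new bonds come at each transition state? How high is each barrier, and how far apart do the two lie? Can a winner be named at all? Which new bond has come further on each path, and what do the atoms at the reacting ends look like at each transition state?

For the bookkeeping on bonds and atoms, charges are IAO charges and bond orders are Wiberg bond orders in the IAO basis, at B3LYP-D3(BJ)/def2-SVP.

Start with path one. In the optimised transition state, C4-C8 has made 8% of its change in bond order at the transition state of the unsubstituted carbon to carbonyl carbon path, and C6-C5 has made 34% of its change in bond order.

Now path two, where the carbonyl carbon takes the other alkyne end. At its saddle point, C4-C5 has made 10% of its change in bond order at the transition state of the substituted carbon to carbonyl carbon path, while C6-C8 has made 33% of its change in bond order.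

Energy next. The setting, unless another is named: electronic energy, ωB97M-V/def2-TZVP//B3LYP-D3(BJ)/def2-SVP, the gas phase, with a barrier measured from the separated molecules.

How high are the two barriers? Set side by side, the barrier in electronic energy above the separated molecules at ωB97M-V/def2-TZVP//B3LYP-D3(BJ)/def2-SVP in the gas phase on the unsubstituted carbon to carbonyl carbon path, 7.5 kcal/mol, and that on the substituted carbon to carbonyl carbon path, 8.2 kcal/mol, are about the same. Put as a gap, the barrier in electronic energy above the separated molecules at ωB97M-V/def2-TZVP//B3LYP-D3(BJ)/def2-SVP in the gas phase of the substituted carbon to carbonyl carbon path and that of the unsubstituted carbon to carbonyl carbon path lie 0.7 kcal/mol apart, which counts as about the same.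

That brings the verdict for these notes. The unsubstituted carbon to carbonyl carbon path and the substituted carbon to carbonyl carbon path lie too close to name a winner.

And the two products, measured against the starting molecules? The reaction energy in electronic energy between the separate, relaxed molecules of the two sides at ωB97M-V/def2-TZVP//B3LYP-D3(BJ)/def2-SVP in the gas phase on the unsubstituted carbon to carbonyl carbon path, -75.0 kcal/mol, and that on the substituted carbon to carbonyl carbon path, -75.5 kcal/mol, are about the same.

Now the transition states themselves, one question at a time. Where do they stand along the path? The transition state is early in both paths.

Which new bond has come further on each path? At the transition state of the unsubstituted carbon to carbonyl carbon path, C6-C5 is further along than C4-C8. C6-C8 is further along than C4-C5 at the transition state of the substituted carbon to carbonyl carbon path. As drawn, C6-C5 and C6-C8 are the two bonds at the carbonyl carbon, one for each path.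

Charges next, starting with the two carbons of the fluorinated molecule. The two paths are about the same in the charge on C4 and the charge on C6, all at the transition state.

Then the two alkyne carbons, C5 and C8, each taken in that order. Path one carries -0.15 e on C5 at the transition state of the unsubstituted carbon to carbonyl carbon path and 0.06 e on C8. Path two carries -0.09 e on C5 at the transition state of the substituted carbon to carbonyl carbon path and 0.01 e on C8.

One further comparison belongs in these notes, from the level used for the geometries. The barrier in electronic energy above the separated molecules at B3LYP-D3(BJ)/def2-SVP in the gas phase on the unsubstituted carbon to carbonyl carbon path, 2.4 kcal/mol, is lower than that on the substituted carbon to carbonyl carbon path, 3.5 kcal/mol.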